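A: The forecaster saw the drawn structures and the list of bonds that change. It saw no number of the calculation.

B: Then start where it started. What is drawn?

A: `c1cn[c:9]([Cl:4])c(n1)NCc1cccc(c1)NC(=O)NC1CCCC1.[NH:6]1CCCC1>>c1nc([c:9]([NH+:6]2CCCC2)nc1)NCc1cc(ccc1)NC(NC1CCCC1)=O.[Cl-:4]`

B: Name the step for me.

A: The drawing shows an attack of a neutral amine at a chlorine-bearing heteroaryl carbon.

B: Read the structures for me.

A: C9 sits in a six-membered ring with two ring nitrogens, and it bears Cl4. N6 is the ring nitrogen of the pyrrolidine and carries one hydrogen. Two bonds change: C9-N6 forms and C9-Cl4 breaks. In the product N6 carries a hydrogen and a positive charge, and Cl4 stands apart as chloride.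

B: What did the forecaster make of that?

A: The forecaster reasoned that the step would separate charge in the gas phase at high cost. It reasoned that no base would be there to take the proton from N6.

B: Did it see any help for the attack?

A: The forecaster thought that the ring nitrogens would accept negative charge and that pyrrolidine would be a strong nucleophile. It also assumed that the amino group on the next ring carbon would donate electrons into the ring and make C9 less electrophilic.

B: And the lengths at the saddle point?

A: The forecaster judged that the transition state should be late because the step should be uphill. The forecaster expected C9-N6 to be nearly formed there and C9-Cl4 to be clearly stretched. The forecaster inferred one figure for the barrier and one length for each bond from all this.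

B: What stands on the other side?

A: Both energies and geometries are those of a neural network potential, OrbMol v2. Barriers start from the isolated molecules, in gas-phase electronic energy. The barrier belongs to a single starting conformer.

B: How large is the barrier?

A: The computation returns a barrier of 11.5 kcal/mol. The blind guess of 32.0 kcal/mol for the barrier came out 20.5 kcal/mol too high.

B: Now the new bond. What do you mean by its bond order?

A: The charges and the Wiberg bond orders are from GFN2-xTB. The optimised transition state has a bond order of 0.51 for C9-N6 at the transition state and C9-N6 measuring 1.79 Å in the transition structure. The guess of 1.70 Å for C9-N6 turned out 0.09 Å too short. The product has a C9-N6 separation of 1.46 Å in the path's last minimum.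

B: And the bond that breaks?

A: The substrate has a C9-Cl4 separation of 1.74 Å at the start of the path. The computed transition state has a bond order of 0.78 for C9-Cl4 at the saddle and C9-Cl4 measuring 1.89 Å in the transition structure. The guess of 2.30 Å for C9-Cl4 was 0.41 Å too long. The potential imitates ωB97M-V in def2-TZVPD. To agree with DFT on like steps, the energy of the saddle point was lowered by three tenths of a kcal/mol.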